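`N#Cc1ccc(-c2ccc(-[c:3]3[n:1][s:2][c:8](=O)[o:7]3)cc2)cc1`

Look at what sits on the reacting atoms. C3 carries a benzene ring, which holds a second benzene ring in the para position, and that second ring has a cyano group para to the link. C3 is also bonded to N1 and O7. N1 is joined to S2, S2 to C8 and C8 to O7, so these five atoms make a five-membered ring. What else stands on that ring? C8 carries a carbonyl oxygen outside the ring, while N1 and S2 have no substituent.

Write the step out: `N#Cc1ccc(-c2ccc(-[c:3]3[n:1][s:2][c:8](=O)[o:7]3)cc2)cc1>>N#Cc1ccc(-c2ccc([C:3]#[N+:1][S-:2])cc2)cc1.O=[C:8]=[O:7]`. The step drawn here, read from left to right, is a loss of carbon dioxide from a 1,3,4-oxathiazol-2-one to a nitrile sulfide.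

Which bonds must go? Two bonds break, C3-O7 and S2-C8. The atoms C8 and O7 and the carbonyl oxygen end up in carbon dioxide, where C8-O7 is drawn as a double bond. N1 and S2 stay bonded, and C3-N1 is drawn as a triple bond in the product, with a positive charge on N1 and a negative charge on S2.

The saddle point of this step and the minima on both sides were optimised at B3LYP-D3(BJ)/def2-SVP. Every other level you meet here is a single point on those geometries. Two questions are open. How high is the barrier at each level? And how far, and in which direction, does each single point shift it against the geometry's own level?

Let us fix the convention: unless something else is named, an energy here is an electronic energy at B3LYP-D3(BJ)/def2-SVP in the gas phase, and a barrier is counted from the reactant at its lowest located minimum. For the geometry's own level, the calculation gives a barrier in electronic energy above the reactant at its lowest located minimum at B3LYP-D3(BJ)/def2-SVP in the gas phase that comes to 34.2 kcal/mol. The single points begin with a barrier in electronic energy above the reactant at its lowest located minimum at B3LYP/6-31G(d)//B3LYP-D3(BJ)/def2-SVP in the gas phase that comes to 34.8 kcal/mol. The next two single points differ only in basis set. The one of them brings a barrier in electronic energy above the reactant at its lowest located minimum at ωB97X-D/6-311+G(d,p)//B3LYP-D3(BJ)/def2-SVP in the gas phase that comes to 38.7 kcal/mol. The other brings a barrier in electronic energy above the reactant at its lowest located minimum at ωB97X-D/def2-TZVP//B3LYP-D3(BJ)/def2-SVP in the gas phase that comes to 41.4 kcal/mol. The last single point brings a barrier in electronic energy above the reactant at its lowest located minimum at ωB97M-V/def2-TZVP//B3LYP-D3(BJ)/def2-SVP in the gas phase that comes to 42.1 kcal/mol.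

What about the two sides of the step, the reactant against the two products? The geometry's own level assigns the step a reaction energy in electronic energy between the separate, relaxed molecules of the two sides at B3LYP-D3(BJ)/def2-SVP in the gas phase that comes to 14.6 kcal/mol. In the same order of single points, there comes a reaction energy in electronic energy between the separate, relaxed molecules of the two sides at B3LYP/6-31G(d)//B3LYP-D3(BJ)/def2-SVP in the gas phase that comes to 10.4 kcal/mol. Next comes a reaction energy in electronic energy between the separate, relaxed molecules of the two sides at ωB97X-D/6-311+G(d,p)//B3LYP-D3(BJ)/def2-SVP in the gas phase that comes to 15.0 kcal/mol. Then comes a reaction energy in electronic energy between the separate, relaxed molecules of the two sides at ωB97X-D/def2-TZVP//B3LYP-D3(BJ)/def2-SVP in the gas phase that comes to 17.2 kcal/mol. The list closes with a reaction energy in electronic energy between the separate, relaxed molecules of the two sides at ωB97M-V/def2-TZVP//B3LYP-D3(BJ)/def2-SVP in the gas phase that comes to 22.3 kcal/mol.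

Now back to the barrier, and to the second question. Take the single points in the order you have just heard. Set against B3LYP-D3(BJ)/def2-SVP, B3LYP/6-31G(d)//B3LYP-D3(BJ)/def2-SVP moves the barrier, counted from the reactant at its lowest located minimum, by 0.6 kcal/mol, which counts as about the same, both in electronic energy in the gas phase. Now the pair that differ in basis set. Set against B3LYP-D3(BJ)/def2-SVP, ωB97X-D/6-311+G(d,p)//B3LYP-D3(BJ)/def2-SVP raises the barrier, counted from the reactant at its lowest located minimum, by 4.5 kcal/mol, both in electronic energy in the gas phase. Set against B3LYP-D3(BJ)/def2-SVP, ωB97X-D/def2-TZVP//B3LYP-D3(BJ)/def2-SVP raises the barrier, counted from the reactant at its lowest located minimum, by 7.3 kcal/mol, both in electronic energy in the gas phase. And the last single point? Set against B3LYP-D3(BJ)/def2-SVP, ωB97M-V/def2-TZVP//B3LYP-D3(BJ)/def2-SVP raises the barrier, counted from the reactant at its lowest located minimum, by 7.9 kcal/mol, both in electronic energy in the gas phase.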